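`C/[N:6]=[C:2](\c1ccc(-c2ccccc2Cl)cc1)[N:3]=[N+:8]=[N-:9]`

A: One bond has to be made, N6-N9, in `C/[N:6]=[C:2](\c1ccc(-c2ccccc2Cl)cc1)[N:3]=[N+:8]=[N-:9]>>C[n:6]1[c:2](-c2ccc(-c3ccccc3Cl)cc2)[n:3][n:8][n:9]1`, and no bond breaks outright.

B: Then the other changes are changes of order along the chain?

A: Yes. C2-N3 is a single bond in the reactant and gains double-bond character. N6-C2 is the imine double bond and drops to a single bond in the usual drawing of the tetrazole. That leaves N3-N8, which also drops from a double to a single bond, and N8-N9, drawn double on both sides.

B: What does the open form look like around those atoms?

A: C2 carries the aryl group, a phenyl ring with a chlorophenyl ring at its para position, and it joins N6 to N3. N6 carries the methyl group. The azide chain runs N3, N8, N9, with the formal plus on N8 and the formal minus on N9.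

B: How are the methyl group and the azide chain placed across N6-C2?

A: As drawn, they stand trans, and the methyl group shares its side with the aryl group.

B: What does joining N6 to N9 produce?

A: A five-membered ring of N6, C2, N3, N8 and N9, the tetrazole. N3 then lies between C2 and N8, and N9 lies between N8 and N6. N6 has three bonded neighbours: the methyl carbon, C2 and N9. The drawn product carries no formal charges.

B: Does anything change in the biaryl part?

A: No bond there changes, and the chlorine stays on its ring.

B: One molecule in, one molecule out, with a new ring. How high is the pass to it?

A: Energies are electronic, at B3LYP-D3(BJ)/def2-SVP; the barrier is counted from the minimum at the reactant end of the path; each number in a solvent rests on single points at the gas-phase geometries and is set against the gas phase; 0.5 kcal/mol or less counts as about the same. The calculation gives this ring closure a barrier of 13.0 kcal/mol in the gas phase.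

B: For acetonitrile, the conductor-like model lowers the barrier by 0.6 kcal/mol; SMD lowers it by 1.2 kcal/mol.

A: For toluene, the conductor-like model lowers the barrier by 0.3 kcal/mol; SMD lowers it by 1.0 kcal/mol: the first counts as about the same as in the gas phase.

B: In the conductor-like model the barrier comes out about the same in acetonitrile and in toluene: 0.3 kcal/mol apart.

A: Charges are IAO charges. The labelled atoms are the imine nitrogen N6, its carbon C2 and the azide chain N3, N8 and N9, and the bonds that change at them are N6-N9, C2-N3, N6-C2, N3-N8 and N8-N9. At the transition state the labelled atoms bear 0.24 e less charge, signs aside, than at the reactant end of the path. Of every 100 steps computed alike whose labelled atoms bear over 0.10 e less charge, signs aside, at the transition state, acetonitrile in the conductor-like model lowers the barrier in 31, leaves it about the same in 36 and raises it in 33: this step is one of the 31 with the lower barrier; in SMD acetonitrile lowers this step's barrier.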